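`Oc1ccc([C:6](=[CH2:5])/[CH:1]=[CH:8]\[CH3:4])cc1`

The reacting chain runs C4-C8-C1-C6-C5 in `Oc1ccc([C:6](=[CH2:5])/[CH:1]=[CH:8]\[CH3:4])cc1`. C4 is a methyl carbon that carries H4. C5 is a terminal methylene carbon. C6 bears the para-hydroxyphenyl ring, and the double bond C8-C1 is drawn cis, with the methyl group and C6 on one side.

What has to change to reach `Oc1ccc(/[C:6]([CH3:5])=[CH:1]/[CH:8]=[CH2:4])cc1`? H4-C4 breaks and H4-C5 forms. C4-C8 rises to a double bond and C1-C6 rises to a double bond. C8-C1 drops to a single bond and C6-C5 drops to a single bond. C5 ends as a methyl group and C4 as the end of a vinyl group.

How high would the climb be, judged from the structures alone? The forecaster pictured a cyclic passage in which the hydrogen bridges the two chain ends. It reasoned that the cis arrangement of the chain should spare any extra cost of preparation. Barriers of this type of shift were expected to be high. The forecaster mistakenly thought that the aryl group on C6 would stabilise radical-like character there (in this pentadienyl chain any such character lies on C4, C1 and C5), so it expected a value somewhat under that of a bare diene.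

Which side would lie lower? The forecaster reasoned that a trisubstituted double bond in the product should be worth more than the geminally disubstituted one of the reactant. It expected relief for the cis methyl group, while the poorer substitution at the new terminus would offset part of that. The product was expected to come out slightly lower.

A convention comes before any energy: unless something else is named, an energy here is an electronic energy at ωB97M-V/def2-TZVP on geometries from B3LYP-D3(BJ)/def2-SVP in the gas phase, and a barrier is counted from the reactant at its lowest located minimum. For the saddle point the calculation finds a barrier of 36.3 kcal/mol in electronic energy above the reactant at its lowest located minimum at ωB97M-V/def2-TZVP//B3LYP-D3(BJ)/def2-SVP in the gas phase. The blind forecast of 33.0 kcal/mol for the barrier in electronic energy above the reactant at its lowest located minimum at ωB97M-V/def2-TZVP//B3LYP-D3(BJ)/def2-SVP in the gas phase was 3.3 kcal/mol too low.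

On the balance of the two sides, the blind forecast of -3.0 kcal/mol for the reaction energy in electronic energy between the separate, relaxed molecules of the two sides at ωB97M-V/def2-TZVP//B3LYP-D3(BJ)/def2-SVP in the gas phase was 1.0 kcal/mol too low, which counts as a hit.

What does the kind of energy do to the number? Zero-point energy is the vibrational energy that a molecule keeps even in its lowest vibrational state. With it included, going from electronic energy to electronic energy with zero-point energy at B3LYP-D3(BJ)/def2-SVP in the gas phase lowers the barrier, counted from the reactant at its lowest located minimum, by 2.5 kcal/mol. For the next kind, going from electronic energy to enthalpy at B3LYP-D3(BJ)/def2-SVP in the gas phase lowers the barrier, counted from the reactant at its lowest located minimum, by 3.3 kcal/mol. The harmonic free energy comes out as a barrier of 34.8 kcal/mol in free energy (harmonic, 1 atm) above the reactant at its lowest located minimum at ωB97M-V/def2-TZVP//B3LYP-D3(BJ)/def2-SVP in the gas phase. With the other treatment of the low modes and the other standard state, the same saddle point has a barrier of 34.6 kcal/mol in free energy (low modes after Grimme, 1 M) above the reactant at its lowest located minimum at ωB97M-V/def2-TZVP//B3LYP-D3(BJ)/def2-SVP in the gas phase.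

From where else can the count start? The path itself ends in a minimum on the reactant side, and from there the computed climb is a barrier of 36.7 kcal/mol in electronic energy above the minimum at the reactant end of the path at ωB97M-V/def2-TZVP//B3LYP-D3(BJ)/def2-SVP in the gas phase.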